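The bonds to be made and broken are read from the reaction as drawn: `C[S@@:7](=[O:3])[S:8][CH:4](CC#N)CC#N>>C[S:7][OH:3].N#CC[C:4](CC#N)=[S:8]`. As drawn, from left to right, this step is a syn elimination of a thiosulfinate over five centres, giving a thiocarbonyl compound and a sulfenic acid. H4-O3 forms, and H4-C4 and S8-S7 break. In the reactant `C[S@@:7](=[O:3])[S:8][CH:4](CC#N)CC#N`, S7 is a stereocentre bearing a methyl group, a double bond to O3 and a single bond to S8. S8 links S7 to C4, a carbon that carries H4 and two cyanomethyl groups. H4 passes from C4 to O3 within the ring of five atoms that H4, C4, S8, S7 and O3 form at the saddle point. The products are the sulfenic acid `C[S:7][OH:3]` and the thiocarbonyl compound `N#CC[C:4](=[S:8])CC#N`. S7-O3 drops to a single bond, and O3 now bears the former H4, while S7 bears the methyl group and O3. C4-S8 rises to a double bond, and C4 now bears S8 and the two cyanomethyl groups. On geometries from B3LYP-D3(BJ)/def2-SVP throughout: electronic energies in the gas phase, with barriers from the reactant at its lowest located minimum. Between B3LYP/def2-SVP and B3LYP-D3(BJ)/def2-SVP this step's barrier moves by +0.1 kcal/mol: from 15.6 kcal/mol to 15.7 kcal/mol. Computed alike, 96 steps of its class show a median move of +0.7 kcal/mol; eight of ten moves range from +0.1 kcal/mol to +1.9 kcal/mol: this step lies at the lower edge of that span. The median move of the class, +0.7 kcal/mol, falls short of the allowance in size, so the allowance weighs more; the barrier at B3LYP-D3(BJ)/def2-SVP of a next step computed alike is estimated by its barrier at B3LYP/def2-SVP with the class's median added, give or take 1.2 kcal/mol: in eight of ten cases or more a counted step stayed within the allowance. Left as it stands, this step's 15.6 kcal/mol at B3LYP/def2-SVP lies 0.1 kcal/mol from its barrier at B3LYP-D3(BJ)/def2-SVP; the sum with the median, 16.3 kcal/mol, is 0.6 kcal/mol off, within the allowance; for this one step adding the median widens the miss. This step is one of the 96 steps counted. The def2-SVP basis is too small for the bonds of oxidised sulfur. This step's barrier is better taken from ωB97M-V/def2-TZVP, which on the same geometries gives 26.0 kcal/mol.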